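The first thought on seeing `CO[C:2]([CH:4]=[CH2:9])=[CH2:5].COC(=O)[C:1]#[C:6]C>>COC(=O)[C:1]1=[C:6](C)[CH2:5][C:2](OC)=[CH:4][CH2:9]1` goes to the ring that the drawing closes. Two bonds form on the right-hand side, C9-C1 and C5-C6, and the six atoms C1, C6, C5, C2, C4 and C9 make up the ring of the product. The step drawn here, read from left to right, is a Diels-Alder reaction with an alkyne as the dienophile. Turning an acyl group about its bond to the alkyne carbon can give more than one saddle point, and only one of them is given here, so its barrier is not shown to be the lowest; in a check of twelve reactions of ester and ketone alkynes (b3lyp-d3bj with def2-svp, three starts each, one group turned) two or three were found, the next about as high as the lowest on ten. In the labels of the drawing, partner A is `[CH2:9]=[CH:4][C:2](=[CH2:5])OC`, which bears C2, C4, C5 and C9, and partner B is `C[C:6]#[C:1]C(=O)OC`, which bears C1 and C6. Partner A carries a methoxy group on C2 and has two methylene ends, with C5 attached to C2 and C9 attached to C4. Partner B carries an ester group on C1 and a methyl group on C6. The product ring holds one double bond between C1 and C6 and another between C2 and C4.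

The forecaster reasoned that the methoxy group on C2 would push density toward C5 and make it the more nucleophilic end of partner A. It reasoned that the ester on C1 would withdraw density and that the triple bond would relay this pull to C6. The forecaster concluded that pairing C5 with C6 and C9 with C1 would bring the best donor site to the best acceptor site. From that pairing one would expect C5-C6 to be the more advanced bond at the transition state. The forecaster expected the methyl group on C6 to hold that bond back in part, and it expected C5-C6 to be somewhat shorter than C9-C1. The forecaster judged that the step should release a great deal of energy, because a triple bond and two pi bonds would give way to two sigma bonds and two double bonds. It concluded that the transition state should lie early, with long forming bonds and small distortion of the partners. The forecaster judged partner B, with its single ester, to be moderately activated. It expected the methoxy group to lower the barrier, and it expected the methyl group on C6 to raise it slightly by diluting the acceptor character of partner B. The forecaster inferred a figure for the barrier from these opposing effects.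

In the calculation, the path runs in one stage. Attention goes to the geometry of the transition state. The optimised structure has C9-C1 measuring 2.49 Å at the transition state. The forecast of 2.38 Å for C9-C1 is 0.11 Å shorter than the calculated value and counts as a hit. The opposite side of the forming ring has C5-C6 measuring 2.18 Å. The forecast of 2.25 Å for C5-C6 is 0.07 Å longer than the calculated value and counts as a hit. The closed ring carries C9-C1 measuring 1.51 Å at the product end of the path and C5-C6 measuring 1.51 Å.

The lengths need a second measure beside them, and here the bond orders are of Wiberg's kind, in the IAO basis and the charges are IAO charges, at B3LYP-D3(BJ)/def2-SVP. The forming bonds show a C9-C1 bond order of 0.20 at the transition state and a C5-C6 bond order of 0.35. Set against the whole change, C9-C1 stands at 19% of its change in bond order, and C5-C6 stands at 34% of its change in bond order. The two forming bonds have made 27% of their change in bond order on average, with a synchronicity of 0.72 at the transition state. The blind forecast that the transition state would be early holds: the transition state is early.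

Elsewhere in the skeleton, C4-C2 gains double-bond character, C9-C4 and C2-C5 drop to a single bond, and C1-C6 ends as the ring double bond. The structure carries a C4-C2 bond order of 1.24 at the transition state, a C9-C4 bond order of 1.65 and a C2-C5 bond order of 1.45. The former triple bond stands at a C1-C6 bond order of 2.40. Charge passes between the two molecules as well: partner A has given up 0.14 e of charge at the transition state, and partner B has taken up 0.14 e of charge at the transition state. The separate molecules place the HOMO of partner A at -6.2 eV at B3LYP-D3(BJ)/def2-SVP and the LUMO of partner B at -1.0 eV at B3LYP-D3(BJ)/def2-SVP. Of the two pairings of frontier orbitals, the gap from the HOMO of partner B to the LUMO of partner A at B3LYP-D3(BJ)/def2-SVP, 6.6 eV, is larger than the gap from the HOMO of partner A to the LUMO of partner B at B3LYP-D3(BJ)/def2-SVP, 5.2 eV.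

With the geometry and the charges in hand, the energies remain, and unless something else is named, barriers are counted from the separated molecules and given in electronic energy, in the gas phase, at ωB97M-V/def2-TZVP//B3LYP-D3(BJ)/def2-SVP. Over the whole step the calculation arrives at a reaction energy that comes to -64.8 kcal/mol in electronic energy between the separate, relaxed molecules of the two sides at ωB97M-V/def2-TZVP//B3LYP-D3(BJ)/def2-SVP in the gas phase. The medium is tested next, and going from the gas phase to the SMD (solvation model based on density) continuum model of toluene at B3LYP-D3(BJ)/def2-SVP, in electronic energy, moves the barrier, counted from the separated molecules, by 0.4 kcal/mol: the two values count as about the same. A second medium is tried as well: going from the gas phase to the SMD (solvation model based on density) continuum model of acetonitrile at B3LYP-D3(BJ)/def2-SVP, in electronic energy, moves the barrier, counted from the separated molecules, by 0.1 kcal/mol: the two values count as about the same. For the barrier itself, one set of structures, the saddle point and the minima on both sides as optimised at B3LYP-D3(BJ)/def2-SVP, gives a barrier in electronic energy above the separated molecules in the gas phase of 17.9 kcal/mol at B3LYP-D3(BJ)/def2-SVP, 20.3 kcal/mol at B3LYP-D3(BJ)/def2-TZVP, 24.3 kcal/mol at M06-2X/def2-TZVP, 16.9 kcal/mol at PBE0-D3(BJ)/def2-SVP and 24.2 kcal/mol at ωB97M-V/def2-TZVP. The blind forecast of 21.0 kcal/mol for the barrier in electronic energy above the separated molecules at ωB97M-V/def2-TZVP//B3LYP-D3(BJ)/def2-SVP in the gas phase lies 3.2 kcal/mol under the calculated value.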